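The first thought on seeing `c1cc(/C=C\[C@H]2C[N:3](CCC2)CCC2CCCCC2)ccc1.N(C)C(=O)[CH2:7][Cl:6]>>CNC(=O)[CH2:7][N@@+:3]1(CCC2CCCCC2)CCC[C@@H](/C=C\c2ccccc2)C1.[Cl-:6]` is of charge: neutral partners on the left, a cation and a chloride anion on the right. The drawing shows a halide displacement at carbon by a tertiary amine.

In the substrate, N3 is the tertiary nitrogen of a six-membered ring. It bears a cyclohexylethyl chain, and another ring atom bears the styryl group. In the chloroacetamide, C7 stands between the amide carbonyl carbon and Cl6. N3-C7 forms and C7-Cl6 breaks, which leaves N3 with four carbon neighbours and a formal positive charge.

The forecaster reasoned that the transition state would have to carry substantial charge with only internal help. It reasoned that this separation of charge would make the barrier the main question. The forecaster argued that the neighbouring amide carbonyl would stabilise the arrangement at C7. It expected the amide hydrogen to lean toward the departing chloride and ease its loss. Resistance should come from the ring carbons and the chain as N3 approached C7. The forecaster judged that the polarisable alkyl framework would help to support the growing positive charge. It assumed that the free energy barrier would lie near the electronic one, with little translational entropy lost between the prebound partners. For the geometry, the forecaster expected chloride to be pulled well away before the charges were adequately stabilised. It pictured the forming N3-C7 bond as well developed, and it thought that resistance at nitrogen would keep that bond from becoming shorter.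

Both energies and geometries were obtained with OrbMol v2 (a neural network potential). Throughout, gas-phase free energy (low modes after Grimme, 298 K, 1 atm) is meant, counted from the complex of the two partners, if nothing else is said.

The step carries a 29.5 kcal/mol barrier. The blind guess of 23.0 kcal/mol for the barrier turned out 6.5 kcal/mol too low. The path was followed from one starting conformer.

Next comes the structure of the saddle point, where the charges and the Wiberg bond orders were computed with GFN2-xTB. Between the two partners, the substrate has given up charge at the transition state, and the chloroacetamide has taken up charge at the saddle point. The two changing bonds appear there with a bond order of 0.36 for N3-C7 at the transition state and a bond order of 0.49 for C7-Cl6.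

The distances give a second description of the same two bonds. The product has N3-C7 at 1.51 Å at the product end of the path, and the transition state has an N3-C7 separation of 2.04 Å at the saddle point. The forecast of 2.02 Å for N3-C7 proved 0.02 Å too short.

On the side of the leaving group, the reactant has C7-Cl6 at 1.79 Å at the reactant end of the path, and the transition state has a C7-Cl6 distance of 2.32 Å at the transition state. The forecast of 2.35 Å for C7-Cl6 lay 0.03 Å too long. The potential aims to copy ωB97M-V with def2-TZVPD.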